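Look at which groups sit on the reacting atoms as drawn: `CC(C)[C:7](C)=[CH2:9].C[C:10](=[O:4])[O:1][OH:5]>>CC(C)[C@@:7]1(C)[CH2:9][O:5]1.C[C:10]([OH:4])=[O:1]`. The step drawn here, read from left to right, is an epoxidation of an alkene by a peracid (the Prilezhaev reaction).

What sits at the alkene, `CC(C)[C:7](C)=[CH2:9]`? C7 bears a methyl group and an isopropyl group, and C9 is a methylene end with two hydrogens. The double bond C9-C7 joins these two carbons. And the peracid, `C[C:10](=[O:4])[O:1][OH:5]`? Walk along the chain from its methyl group: C10 bears that methyl group, the carbonyl oxygen O4 and the oxygen O1; O1 is bonded to O5, and O5 bears H5.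

Which oxygen goes over to the alkene? It is O5, the oxygen at the end of the chain. Now take the bonds one by one. C9-O5 forms and C7-O5 forms, while C9-C7 drops to a single bond. O5-O1 breaks. What becomes of H5? O5-H5 breaks and H5-O4 forms, so the hydrogen passes from O5 to the carbonyl oxygen of the peracid. On that side, O1-C10 rises to a double bond and C10-O4 drops to a single bond.

What is new in the product `CC(C)[C@@:7]1(C)[CH2:9][O:5]1`? It has a three-membered ring of C7, C9 and O5, in which C7 keeps its methyl and isopropyl groups and C9 keeps its two hydrogens. The other product, `C[C:10](=[O:1])[OH:4]`, is acetic acid, with O1 as its carbonyl oxygen and the former H5 on O4.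

Barriers from the separated molecules, in electronic energy, in the gas phase, on geometries optimised at B3LYP-D3(BJ)/def2-SVP. -3.9 kcal/mol: by so much this step's barrier moves from M06-2X/def2-TZVP, 24.6 kcal/mol, to ωB97M-V/def2-TZVP, 20.7 kcal/mol. Its class, 149 steps computed alike, has a median of -3.9 kcal/mol for that change, with eight of ten from -4.4 kcal/mol to -3.1 kcal/mol: this step lies inside that span. The barrier at M06-2X/def2-TZVP with the class's median added came within 0.8 kcal/mol of the barrier at ωB97M-V/def2-TZVP in eight of ten or more of these steps: allow for as much on a next step of the class. On this step itself 24.6 kcal/mol with the median added gives 20.7 kcal/mol, 0.0 kcal/mol from the 20.7 kcal/mol at ωB97M-V/def2-TZVP: within that allowance.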